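`C/[CH:6]=[N+:9](/C)[O-:3].FC(F)(F)OC[C:8]#[CH:2]>>C[C@H:6]1[N:9](C)[O:3][CH:2]=[C:8]1COC(F)(F)F`

`C/[CH:6]=[N+:9](/C)[O-:3].c1cc(C[C:8]#[CH:2])co1>>C[C@H:6]1[N:9](C)[O:3][CH:2]=[C:8]1Cc1ccoc1`

The two reactions shown share their class: either one, taken from left to right as drawn, is a 1,3-dipolar cycloaddition of a nitrone to an alkyne.

Single change between the two: the group on the alkyne's methylene, a trifluoromethoxy group in the trifluoromethoxy member, a 3-furyl ring in the 3-furyl member. Left-hand side in both: the nitrone, with C6 double-bonded to N9, a formal plus on N9 and a formal minus on O3, next to a terminal alkyne with C8 triple-bonded to C2. Right-hand side in both: one molecule, built on a five-membered ring of C6, N9, O3, C2 and C8. Two bonds form, C6-C8 and O3-C2. C6-N9 drops to a single bond. C8-C2, triple on the left, drops to a double bond, now inside the ring. The formal charges on N9 and O3 are gone. No drawn bond is gone outright. Now the group's place: on neither side does it stand on an atom whose bonds change, but on both it stands on an atom next to one. C8 carries the methylene and the group hangs on that methylene, on the alkyne on the left and on the ring on the right. In the trifluoromethoxy member the methylene is bonded to the group's oxygen, whose carbon bears three fluorines. In the 3-furyl member it is bonded to a furan ring carbon one atom removed from the ring oxygen.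

The reaction energies compared are electronic ones, from the single level B3LYP-D3(BJ)/def2-SVP; reactants and products keep their gas-phase structures, and the solvent model is applied to these in a single-point calculation; both reaction energies are defined alike: the difference between the separate, relaxed molecules of the two sides, with the left-hand side subtracted; lower means further towards the negative; at 1.0 kcal/mol or less apart, two reaction energies are too close to call.

In the gas phase the reaction energy of the trifluoromethoxy member is -53.1 kcal/mol and that of the 3-furyl member -49.3 kcal/mol: the trifluoromethoxy member is lower in reaction energy by 3.8 kcal/mol.

For the reaction energy in a conductor-like polarizable continuum model of toluene the calculation returns -50.0 kcal/mol for the trifluoromethoxy member and -46.2 kcal/mol for the 3-furyl member; the trifluoromethoxy member's reaction energy is the lower of the two, by 3.8 kcal/mol.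

Subtracting the trifluoromethoxy member's reaction energy from the 3-furyl member's gives the energy of a formal exchange: the 3-furyl member's reaction forwards, the trifluoromethoxy member's backwards.

Putting the conductor-like model of toluene in place of the gas phase shifts the trifluoromethoxy member's reaction energy by +3.1 kcal/mol and the 3-furyl member's by +3.1 kcal/mol: the difference stays at +3.8 kcal/mol, the same to the tenth.

From 307 reactions of this class 301 pairs were formed and counted: the median shift of a reaction energy is 2.9 kcal/mol in size, the median change of a difference 0.2 kcal/mol; eight in ten differences change by 0.5 kcal/mol or less; ranking is possible in the gas phase for 193 pairs: in the conductor-like model of toluene the ranking comes out the same in 183, opposite in none, too close to call in 10; that count includes this pair.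

For a pair of the class that was not counted, carry the difference in the gas phase over unchanged; eight times out of ten the difference in the conductor-like model of toluene lies within 0.5 kcal/mol of that; in 183 of the 193 ranked pairs the lower member stays the same; the 0.2 kcal/mol of a difference compares with 2.9 kcal/mol for a reaction energy on its own: at least double; the accuracy of the continuum model is not what these counts test.

The rule holds exactly here: the difference is the same to the tenth at both settings; the trifluoromethoxy member stays the lower member, in the gas phase and in the conductor-like model of toluene.

How often such an estimate holds was counted on some computed cases of the class; for further cases it may hold less often.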